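The forecaster thought first of a small ring opening into a wider one. What has to be known before that thought can be weighed? The structures themselves. The reactant is `C=[C:6]=[N:8][CH:3]1O[C:7]1=O`, a three-membered ring of C3, an oxygen atom and the carbonyl carbon C7, with N8 attached to C3 and C6 attached to N8. The product is `C=[C:6]1[N:8]=[CH:3]O[C:7]1=O`, a five-membered ring. Between the two pictures C7-C3 breaks and C7-C6 forms. C6-N8 drops to a single bond, and C3-N8 rises to a double bond. The reacting atoms C7, C3, N8 and C6 make a ring of four at the saddle point.

What did the forecaster make of this? The forecaster reasoned that the small ring would give up its carbon-carbon bond at low cost. It reasoned that the central carbon of the cumulated unit should readily accept the migrating acyl carbon. The forecaster argued, mistakenly, that the negative character growing on C3 would be taken up by the neighbouring nitrogen as it became an imine; forming that double bond would instead pass any such charge on to C6. The forecaster judged that the product should gain from its wider ring and its conjugation, so it expected energy to be released. The forecaster concluded that the transition state should be early, with the breaking bond stretched somewhat beyond a single bond and the forming bond still long. The forecaster expected the barrier to be below that of an unassisted shift of this kind, and it thought that the awkward bridging geometry would keep it above zero.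

Where do the two carbon-carbon contacts stand at the saddle point? The calculation gives lengths of 1.88 Å for C7-C3 and 2.23 Å for C7-C6 at the transition state. How much bonding goes with those lengths? A convention is needed here: the bond orders are of Wiberg's kind, in the IAO basis and the charges are IAO charges, at B3LYP-D3(BJ)/def2-SVP on the data set's geometries. The calculation then gives a bond order of 0.44 for C7-C3 at the transition state and a bond order of 0.28 for C7-C6. On the share of each change: C7-C3 stands at 50% of its change in bond order, and C7-C6 stands at 26% of its change in bond order. What of the two bonds to nitrogen? The calculation gives a bond order of 1.63 for C6-N8 and a bond order of 1.32 for C3-N8. The carbon atoms of the four-membered ring carry a charge of 0.41 e on C7, a charge of 0.15 e on C6 and a charge of 0.12 e on C3.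

How high is the saddle point? That question needs a convention too: energies are given in electronic energy at B3LYP-D3/TZVP in the gas phase, unless something else is named, and a barrier is counted from the reactant as the data set optimised it on its own. Bond orders and charges are ours, at B3LYP-D3(BJ)/def2-SVP on the geometries of the RGD1 data set; the energies are that set's own, at B3LYP-D3/TZVP; the set assigned the saddle point to this reaction with a trained classifier, and it reports no path followed from it at a DFT level. The data set lists this step in the opposite direction: the side told here as the reactant is the one that it lists as the product, and the barrier told here is counted from the data set's own energies of the saddle point and of that side. The calculation gives a 55.5 kcal/mol barrier in electronic energy at B3LYP-D3/TZVP in the gas phase (above the reactant as the data set optimised it on its own). What separates the two sides? The calculation gives a reaction energy in electronic energy at B3LYP-D3/TZVP in the gas phase (between the molecules of the two sides, each as the data set optimised it on its own) that comes to -46.8 kcal/mol. For the way back it gives a 102.3 kcal/mol reverse barrier in electronic energy at B3LYP-D3/TZVP in the gas phase (above the product as the data set optimised it on its own).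

Now the verdicts, item by item. On the breaking bond: the blind forecast of 1.98 Å for C7-C3 at the transition state came out 0.10 Å too long, which counts as a hit. On the forming bond: the forecast of 2.20 Å for C7-C6 came out 0.03 Å too short, which counts as a hit. On the position of the saddle point: the blind forecast that the transition state would be early holds: this is an early transition state. On the height: the blind forecast of 22.0 kcal/mol for the barrier in electronic energy at B3LYP-D3/TZVP in the gas phase (above the reactant as the data set optimised it on its own) came out 33.5 kcal/mol too low.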